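`CC(=O)[N:1]=[S@:9](CC#N)[CH2:4][C:3](C)=[CH2:5]`

An acetyl group sits on N1 and a cyanomethyl group sits on S9 in the step `CC(=O)[N:1]=[S@:9](CC#N)[CH2:4][C:3](C)=[CH2:5]>>CC(=O)[N:1]([CH2:5][C:3](C)=[CH2:4])[S:9]CC#N`.

The step drawn here, read from left to right, is a [2,3] rearrangement of an allyl sulfilimine to an N-allyl sulfenamide.

What does sulfur bear in the reactant? S9 is drawn as a stereocentre. It carries N1 through a double bond, the cyanomethyl group and the methylene carbon C4. C4 is joined to C3, which bears a methyl group and a double bond to the terminal methylene C5. The chain of reacting atoms is N1, S9, C4, C3, C5.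

Which bonds change? C5-N1 forms, joining nitrogen to the methylene end that carried no sulfur. C4-S9 breaks. C3-C4 rises to a double bond, and C5-C3 drops to a single bond.

What is new in the product? In `[CH2:4]=[C:3](C)[CH2:5][N:1]([S:9]CC#N)C(C)=O`, N1 has three single bonds, to the acetyl carbon, S9 and C5. S9 has two neighbours, N1 and the cyanomethyl group. C4 is now the terminal methylene.

Geometries from B3LYP-D3(BJ)/def2-SVP; on them electronic energies in the gas phase, barriers from the reactant at its lowest located minimum.

The barrier of this step: 14.7 kcal/mol at B3LYP-D3(BJ)/def2-SVP; 27.7 kcal/mol at ωB97M-V/def2-TZVP; the move, +13.0 kcal/mol.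

Among the 70 steps of its class computed alike the median move is +10.6 kcal/mol; between +9.0 kcal/mol and +12.0 kcal/mol lie eight of ten: this step lies over the upper end of that span.

What carries over to a next step computed alike is the barrier at B3LYP-D3(BJ)/def2-SVP plus the class's median, with an allowance of 1.6 kcal/mol, as an estimate of the barrier at ωB97M-V/def2-TZVP: the sum lay that near in eight of ten or more of the steps counted.

If nothing is added, this step's barrier at B3LYP-D3(BJ)/def2-SVP is 13.0 kcal/mol off the one at ωB97M-V/def2-TZVP; once the median is added the distance is 2.4 kcal/mol (the sum: 25.3 kcal/mol): outside the allowance.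

The 70 steps counted include this step.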